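`CCC[CH2:5][OH:8].Fc1cc(F)cc([N:3]=[CH2:4])c1>>CCC[CH:5]=[O:8].Fc1cc(F)cc([NH:3][CH3:4])c1`

`CCC[CH2:5][OH:8].N#CC[N:3]=[CH2:4]>>CCC[CH:5]=[O:8].N#CC[NH:3][CH3:4]`

Each of the two reactions drawn here, read from left to right, is an uncatalysed transfer of two hydrogens from an alcohol to an imine.

The two drawings differ at one place, the group on N3. In the 3,5-difluorophenyl member, N3 bears a benzene ring with a fluorine on each of the two meta positions. In the cyanomethyl member, N3 bears a methylene carbon that carries a cyano group. In both members the changed group is attached directly to N3, a reacting atom that gains a bond to hydrogen. The alcohol is the same in both members: butanol, a straight chain of four carbons. Its end carbon C5 carries O8 and the hydrogen H5, and O8 carries the hydrogen H8. The imine in each member has a terminal methylene carbon, C4, joined to N3 by a double bond. Two bonds break, H5-C5 and O8-H8, and two bonds form, H5-C4 and H8-N3. C5-O8 rises to a double bond, and C4-N3 drops to a single bond. One product is the same in both members: butanal, with C5 as its aldehyde carbon. The other product is a secondary amine, in which N3 carries the former H8, the changed group and a methyl group made up of C4 and its new hydrogen H5.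

One set of geometries, from B3LYP-D3(BJ)/def2-SVP, serves both levels; the barriers are given in electronic energy, in the gas phase; both members' barriers are counted from the separated molecules; two barriers that lie 1.0 kcal/mol or less apart count as too close to call. For the 3,5-difluorophenyl member the barrier at B3LYP/def2-SVP is 21.8 kcal/mol, for the cyanomethyl member it is 23.5 kcal/mol; the gap is 1.7 kcal/mol, and the lower barrier is the 3,5-difluorophenyl member's. The 3,5-difluorophenyl member's barrier stands at 14.2 kcal/mol and the cyanomethyl member's at 17.2 kcal/mol at B3LYP-D3(BJ)/def2-SVP; between the two lies a gap of 3.0 kcal/mol, the 3,5-difluorophenyl member being the lower. With the change of level the 3,5-difluorophenyl member's barrier moves by -7.6 kcal/mol and the cyanomethyl member's by -6.3 kcal/mol; the cyanomethyl member's barrier less the 3,5-difluorophenyl member's makes a gap of +1.7 kcal/mol before the change and of +3.0 kcal/mol after, a move of 1.3 kcal/mol. Over 192 counted pairs, made of 189 reactions of this class, the median size of a barrier's move is 6.5 kcal/mol, that of a gap's move 0.3 kcal/mol; 0.9 kcal/mol or less is the move of eight gaps in ten; where the gap is called at B3LYP/def2-SVP, in 99 pairs, the order holds at B3LYP-D3(BJ)/def2-SVP in 89, turns in none and is too close to call in 10; this pair is one of those counted. Where a further pair of the class comes in, the gap at B3LYP-D3(BJ)/def2-SVP is usually found within 0.9 kcal/mol of the gap at B3LYP/def2-SVP; the barriers themselves move at least twice as far: 6.5 kcal/mol in the median against 0.3 kcal/mol; what is counted is what the change of level does to a pair's gap, not the error of either level. Worked on this pair: a move of 1.3 kcal/mol, beyond the allowance of 0.9 kcal/mol; the 3,5-difluorophenyl member has the lower barrier at B3LYP/def2-SVP and at B3LYP-D3(BJ)/def2-SVP alike: the order holds.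

How often such an estimate holds was counted on some computed cases of the class; for further cases it may hold less often.

With the geometries unchanged, a better level, ωB97M-V/def2-TZVP, gives barriers of 25.2 kcal/mol for the 3,5-difluorophenyl member and 27.6 kcal/mol for the cyanomethyl member.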